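A: Start from the drawn step, `CO[B:4](OC)[CH2:8][C:9](c1c(F)c(F)c(F)c(F)c1F)=[O:1]>>CO[B:4](OC)[O:1][C:9](c1c(F)c(F)c(F)c(F)c1F)=[CH2:8]`. In `CO[B:4]([CH2:8][C:9](=[O:1])c1c(F)c(F)c(F)c(F)c1F)OC` the boron B4 carries two methoxy groups and is bound to the methylene carbon C8. C8 is joined to the carbonyl carbon C9, and C9 bears O1 and a pentafluorophenyl ring.

B: And the other member?

A: It is drawn as `CO[B:4](OC)[CH2:8][C:9](c1ccco1)=[O:1]>>CO[B:4](OC)[O:1][C:9](c1ccco1)=[CH2:8]`: the same boron end and the same methylene, with a 2-furyl ring on C9.

B: Where does the change sit relative to the reacting atoms?

A: The ring stands on C9, an atom next to both C8 and O1. B4-O1 forms and B4-C8 breaks. C8-C9 rises to a double bond and C9-O1 drops to a single bond. The ring itself touches neither of the bonds that form or break.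

B: What would one expect from the structures alone?

A: The forecaster pictured O1 giving a lone pair to the empty orbital on B4 as the opening move. The forecaster argued that the density on O1 would set the quality of that donation. The 2-furyl ring should push density onto O1. The pentafluorophenyl ring should pull density away and leave O1 a poorer donor. The forecaster concluded that the 2-furyl member should have the lower barrier and put a figure on the gap. The setting, unless another is named: electronic energy, ωB97M-V/def2-TZVP//B3LYP-D3(BJ)/def2-SVP, the gas phase, with a barrier measured from the minimum at the reactant end of the path. On the order of the two members in the calculation, the blind forecast that the 2-furyl member would have the lower barrier holds: the barrier in electronic energy above the minimum at the reactant end of the path at ωB97M-V/def2-TZVP//B3LYP-D3(BJ)/def2-SVP in the gas phase for the 2-furyl member, 24.4 kcal/mol, is lower than that for the pentafluorophenyl member, 28.4 kcal/mol. The blind forecast of 2.0 kcal/mol for the gap by which the 2-furyl member would lie below the other, both barriers taken in electronic energy above the minimum at the reactant end of the path at ωB97M-V/def2-TZVP//B3LYP-D3(BJ)/def2-SVP in the gas phase, came out 2.0 kcal/mol too small, which counts as a hit.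

B: From one member to the other, what is the difference?

A: In the calculation, the barrier in electronic energy above the minimum at the reactant end of the path at ωB97M-V/def2-TZVP//B3LYP-D3(BJ)/def2-SVP in the gas phase of the pentafluorophenyl member lies 4.0 kcal/mol above that of the 2-furyl member.

B: Now the two transition states. The ring is on C9 and O1 is bound to C9, so take B4-O1 against B4-C8. How far has each come?

A: Bond orders are Wiberg bond orders in the IAO basis and charges are IAO charges, at B3LYP-D3(BJ)/def2-SVP. The transition state is central in both members. In the optimised structures, B4-O1 is further along than B4-C8 at the transition state of the pentafluorophenyl member, and at the transition state of the 2-furyl member, B4-C8 is less advanced than B4-O1.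

B: How evenly do the bonds change?

A: The synchronicity at the transition state of the pentafluorophenyl member, 0.85, is larger than that at the transition state of the 2-furyl member, 0.78. Alongside that, the two members are about the same in the mean share of their change in bond order that the two forming and breaking bonds have made, the charge on B4 and the charge on O1, all at the transition state.

B: And where does each step end?

A: The reaction energy in electronic energy between the minima at the two ends of the path at ωB97M-V/def2-TZVP//B3LYP-D3(BJ)/def2-SVP in the gas phase for the pentafluorophenyl member, -11.7 kcal/mol, is lower than that for the 2-furyl member, -8.7 kcal/mol.

B: That leaves C8, the carbon that parts from boron. What charge does it carry?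

A: The charge on C8 at the transition state of the pentafluorophenyl member, -0.43 e, is more positive than that at the transition state of the 2-furyl member, -0.49 e.

B: Does the charge on C8 go along with the barrier in this pair?

A: In this pair the lower barrier in electronic energy above the minimum at the reactant end of the path at ωB97M-V/def2-TZVP//B3LYP-D3(BJ)/def2-SVP in the gas phase goes with the more negative charge on C8 at the transition state.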